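Which atoms react in this molecule, which bonds change between them, and how do I read its barrier?

Start from the structures as drawn: `C[SiH:7](C)[CH2:2][C:6](C1OCCO1)=[O:9]>>C[SiH:7](C)[O:9][C:6](C1OCCO1)=[CH2:2]`. On the left, the silicon atom Si7 carries four groups: two methyl groups, one hydrogen and the methylene carbon C2. C2 carries two hydrogens and is joined to C6, the carbonyl carbon of a ketone. C6 is double-bonded to O9, and its third neighbour is a carbon of a ring. That ring is five-membered, made of three carbons and two oxygens, and the carbon that links it to the chain stands between the two oxygens. O9 is bonded to C6 alone. C2, C6 and O9 make a chain of three atoms, with Si7 at the C2 end and no substituent at the O9 end.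

As drawn, from left to right, this step is a 1,3-shift of a silyl group from carbon to oxygen.

One molecule goes in and one comes out, and both sides contain the same atoms. The bonds to watch are Si7-O9, Si7-C2, C2-C6 and C6-O9. Si7-O9 forms, between two atoms that share no bond on the left. Si7-C2 breaks. C2-C6 rises to a double bond. C6-O9 drops to a single bond. The two methyl groups and the hydrogen on Si7 stay in place, and the ring stays on C6, untouched on both sides.

What is new in the product, `[CH2:2]=[C:6]([O:9][SiH:7](C)C)C1OCCO1`, is an oxygen bridge between silicon and C6, through O9, and a terminal methylene group at C2, double-bonded to C6.

In this class one molecule passes through the saddle point; level, geometries and harmonic frequencies: B3LYP-D3(BJ)/def2-SVP, gas phase; both barriers count from the reactant at its lowest located minimum.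

Vibrations keep half a quantum each even at absolute zero: the zero-point energy; its change on the way to the saddle point goes into the barrier.

36.2 kcal/mol in electronic energy, 35.5 kcal/mol with zero-point energy: a correction of -0.7 kcal/mol.

135 reactions counted for the class: a median correction of -1.0 kcal/mol, four in five between -1.2 kcal/mol and -0.8 kcal/mol.

For a further reaction of the class: its electronic barrier less 1.0 kcal/mol, margin 0.2 kcal/mol: enough in at least four of five counted reactions.

For this reaction the median correction gives 35.2 kcal/mol, the computed barrier 35.5 kcal/mol: a gap of 0.3 kcal/mol, outside the margin.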